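Take the bonds that have to be made in `COC(=O)Oc1cccc([C:6]#[N+:9][S-:4])c1.Cl[C:8]#[CH:3]>>COC(=O)Oc1cccc(-[c:6]2[n:9][s:4][cH:3][c:8]2Cl)c1`: C6-C8 and S4-C3. As drawn, from left to right, this step is a 1,3-dipolar cycloaddition of a nitrile sulfide to an alkyne. What has to give way for them? No bond breaks outright here. C6-N9 and C8-C3 are both drawn as triple bonds on the left, and on the right both stand in a ring.

Now look at the partners. The left-hand molecule is a nitrile sulfide on a benzene ring: C6 carries that ring and is triple-bonded to N9, N9 carries the positive formal charge, and S4, at the end of the chain, carries the negative one. What else sits on the benzene ring? A methyl carbonate group, joined through oxygen at the position meta to C6. None of its bonds changes. The other molecule is chloroacetylene, and you can tell its two carbons apart: C8 carries the chlorine, C3 the hydrogen.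

Which alkyne carbon meets which end of the nitrile sulfide? As drawn, C8, the chlorine-bearing carbon, bonds to C6, and C3, the hydrogen-bearing carbon, bonds to S4. The product has a new five-membered ring, closed by C6-C8 and S4-C3 and holding C6, N9, S4, C3 and C8. C6 now bears the benzene ring, C8 the chlorine and C3 the hydrogen, and the formal charges on N9 and S4 are gone.

On geometries from B3LYP-D3(BJ)/def2-SVP throughout: electronic energies in the gas phase, with barriers from the separated molecules. At B3LYP-D3(BJ)/def2-SVP this step's barrier is 8.0 kcal/mol, at B3LYP-D3(BJ)/def2-TZVP 10.3 kcal/mol: a move by +2.3 kcal/mol. Among the 322 steps of its class computed alike the median move is +2.3 kcal/mol; between +1.8 kcal/mol and +3.4 kcal/mol lie eight of ten: this step lies inside that span. Add the class's median to a barrier at B3LYP-D3(BJ)/def2-SVP: in eight of ten or more of these steps the sum lay within 1.1 kcal/mol of the barrier at B3LYP-D3(BJ)/def2-TZVP; on a next step of the class allow for as much. On this step itself 8.0 kcal/mol with the median added gives 10.3 kcal/mol, 0.0 kcal/mol from the 10.3 kcal/mol at B3LYP-D3(BJ)/def2-TZVP: within that allowance; taken as it is, the barrier at B3LYP-D3(BJ)/def2-SVP misses that at B3LYP-D3(BJ)/def2-TZVP by 2.3 kcal/mol; this step is one of the 322 steps counted.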